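Look at this step with me: `C1CC[NH+:8]([C@:10]([O-:1])(C([C@@H]2C=C[C@@]3([C@H](C2)C=C(C[C@@H]3O)C)COCOC)(C)C)OCC(F)(F)F)C1.c1ccc[c:4]([nH:7]1)=[O:6]>>O(COC[C@@]12[C@H](CC(=C[C@H]2C[C@@H](C=C1)C(C)(C)[C@@:10]([OH:1])([N:8]1CCCC1)OCC(F)(F)F)C)O)C.c1[c:4]([n:7]ccc1)[OH:6]`. Somebody saw only these structures and made a forecast from them. The forecaster pictured the pyridone as a shuttle working on two sites of the substrate at once. The drawing shows a proton relay through 2-pyridone which converts a zwitterionic tetrahedral adduct into the neutral form.

What can you read off the drawing? In the substrate, C10 carries the trifluoroethoxy group, O1 with a formal negative charge, and N8 with a formal positive charge. N8 also bears H8. In the pyridone, N7 bears H7 and C4 bears O6. Two bonds form, O1-H7 and H8-O6, and two break, N8-H8 and N7-H7.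

How much should that cost? The forecaster reasoned that a charge-separated adduct was very unfavourable in the gas phase. It argued that neutralising the adduct should release a great deal of energy. The forecaster expected the step to run strongly downhill, and it reasoned that the barrier should stay low for that reason.

And the lengths of the bonds that break? The forecaster reasoned that the alkoxide oxygen O1 was the strongest base present and would pull hard on H7. So N7-H7 should be clearly stretched at the saddle point. The forecaster expected O6 to be a weak base until the ring had lost H7. So N8-H8 should be only moderately stretched there.

Now to the calculation. The coordinates and energies were computed with OrbMol v2, which is a neural network potential. Counting starts at the starting minimum, in gas-phase electronic energy; at the reactant end the molecules lie together as a single complex.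

How high is the climb? The step has a barrier of 5.9 kcal/mol. The blind forecast of 4.0 kcal/mol for the barrier turned out 1.9 kcal/mol too low. The start is one located arrangement of the partners, in one conformer, which need not be the lowest.

Next, what does the saddle point look like? Take the two new bonds and set them beside the product. The calculation shows O1-H7 of length 1.13 Å in the transition structure, against an O1-H7 distance of 0.99 Å at the product end. For the other new bond, the computed structure has H8-O6 of length 1.50 Å in the transition structure, against an H8-O6 distance of 1.00 Å at the end of the path.

How far have the bonds changed? The Wiberg bond orders come from GFN2-xTB. On that scale you read O1-H7 with a bond order of 0.54 in the transition structure and H8-O6 with a bond order of 0.19. The two bonds that break show N8-H8 with a bond order of 0.70 and N7-H7 with a bond order of 0.33. Around C10 you find C10-O1 with a bond order of 1.11 and C10-N8 with a bond order of 0.84. In the pyridone ring, the computed value is O6-C4 with a bond order of 1.38.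

That leaves the lengths of the two bonds that break. At N8 you get an N8-H8 distance of 1.03 Å at the reactant end of the path and an N8-H8 distance of 1.09 Å at the transition state. The forecast of 1.15 Å for N8-H8 lay 0.06 Å too long. Over at the pyridone, the same comparison gives N7-H7 of length 1.04 Å at the reactant end of the path and an N7-H7 distance of 1.39 Å at the saddle. The forecast of 1.30 Å for N7-H7 came out 0.09 Å too short. The potential approximates ωB97M-V in def2-TZVPD. To match DFT on similar steps, the energy of the saddle point was lowered by three tenths of a kcal/mol. Zero-point energy is left out of the electronic energies, and a hydrogen moves in this step.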